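`C/[N+:8]([CH2-:7])=[CH:5]/[C:3](C)=O.COB(OC)[C:6]#[CH:4]`

Bonds to make: C5-C6 and C7-C4, in `C/[N+:8]([CH2-:7])=[CH:5]/[C:3](C)=O.COB(OC)[C:6]#[CH:4]>>COB(OC)[C:6]1=[CH:4][CH2:7][N:8](C)[C@@H:5]1[C:3](C)=O`. The step drawn here, read from left to right, is a 1,3-dipolar cycloaddition of an azomethine ylide to an alkyne.

The left side has two molecules. One is the azomethine ylide. In it, N8 carries a formal plus charge, a methyl group, a double bond to C5 and a single bond to C7. C7 is a methylene end with a formal minus charge. C5 holds one hydrogen and an acetyl group, attached through its carbonyl carbon C3. The other molecule is the alkyne, with a triple bond between C6 and C4. C4 is the terminal carbon and holds one hydrogen. C6 holds a boron atom, and that boron bears two methoxy groups.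

The right side is one neutral molecule, built on a five-membered ring that runs C5, C6, C4, C7, N8. C5 and C6, now neighbours in the ring, hold the acetyl group and the boron atom. C6-C4 drops to a double bond. The double bond at N8 is gone: N8 has three single bonds, to C5, to C7 and to its methyl group, and both formal charges are gone. C5 is a stereocentre as drawn.

All energies are electronic energies in the gas phase; a reaction energy is the difference between the separate, relaxed molecules of the two sides; both levels are run on one set of geometries, from B3LYP-D3(BJ)/def2-SVP. At B3LYP-D3(BJ)/def2-SVP this step's reaction energy is -63.9 kcal/mol; at B3LYP-D3(BJ)/def2-TZVP it is -55.9 kcal/mol: a shift of +8.0 kcal/mol. For this class (482 counted steps), the same change of level shifts the reaction energy by +7.2 kcal/mol in the median, by +5.8 kcal/mol to +8.2 kcal/mol in eight of ten; among those counted, this step lies inside that span. For a further step in this class, add 7.2 kcal/mol to the value at B3LYP-D3(BJ)/def2-SVP, and the result estimates its reaction energy at B3LYP-D3(BJ)/def2-TZVP, with a margin of 1.4 kcal/mol (how far the span above reaches from its median); that margin is on the change of level alone. For this step the rule yields -63.9 kcal/mol plus 7.2 kcal/mol, that is -56.7 kcal/mol, where B3LYP-D3(BJ)/def2-TZVP gives -55.9 kcal/mol; the difference, 0.8 kcal/mol, is inside the margin.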